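The bonds that have to be made and broken carry their labels in `N#Cc1cccc(-c2ccc(-[c:6]3[n:9][s:7][c:3](=O)[o:1]3)cc2)c1>>N#Cc1cccc(-c2ccc([C:6]#[N+:9][S-:7])cc2)c1.O=[C:3]=[O:1]`. As drawn, from left to right, this step is a loss of carbon dioxide from a 1,3,4-oxathiazol-2-one to a nitrile sulfide.

Two bonds break: C6-O1 and S7-C3. No bond between separate atoms is marked as forming; the two further changes are in bond order, at C6-N9 and C3-O1. The reactant holds a five-membered ring whose atoms run C6, N9, S7, C3, O1 and back to C6. C3 carries an exocyclic carbonyl oxygen, which has no label. N9 and S7 carry no substituent. C6 carries a benzene ring, and the para position of that ring bears a second benzene ring. The second ring holds a cyano group meta to the link between the two rings. The two benzene rings and this cyano group stand unchanged on both sides of the arrow.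

Breaking C6-O1 and S7-C3 opens the five-membered ring at two places and divides it into two fragments. One fragment is carbon dioxide, in which C3 bears O1 and the carbonyl oxygen, and C3-O1 rises to a double bond. The other fragment holds the two benzene rings and the cyano group, and it ends in a chain of three atoms, C6, N9 and S7. In that chain C6 and N9 are joined by a triple bond, N9 carries a formal positive charge, and the terminal S7 carries a formal negative charge.

Barriers from the reactant at its lowest located minimum, in electronic energy, in the gas phase, on geometries optimised at B3LYP-D3(BJ)/def2-SVP. The barrier of this step: 40.8 kcal/mol at M06-2X/def2-TZVP; 41.9 kcal/mol at ωB97M-V/def2-TZVP; the move, +1.1 kcal/mol. Among the 170 steps of its class computed alike the median move is +1.1 kcal/mol; between +0.7 kcal/mol and +1.2 kcal/mol lie eight of ten: this step lies inside that span. What to allow for on a next step of this class computed alike: 0.4 kcal/mol around the barrier at M06-2X/def2-TZVP with the class's median added, as in eight of ten or more of these steps. On this step itself 40.8 kcal/mol with the median added gives 41.9 kcal/mol, 0.0 kcal/mol from the 41.9 kcal/mol at ωB97M-V/def2-TZVP: within that allowance; with nothing added the two barriers lie 1.1 kcal/mol apart; this step is one of the 170 steps counted.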